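`CC(=O)c1ccc([C:4]2=[C:1](Cl)[CH2:8][O:5][C:2](=O)[CH2:6]2)cc1`

A: Chlorine sits on C1, a phenyl ring with a para acetyl group sits on C4, and these two carbons share the ring double bond.

B: And what stands next to them?

A: C8 is a methylene joined to C1 and to the ring oxygen O5. C6 is a methylene joined to C4 and to the carbonyl carbon C2. The drawn ring holds six atoms and contains a lactone. The step as drawn is `CC(=O)c1ccc([C:4]2=[C:1](Cl)[CH2:8][O:5][C:2](=O)[CH2:6]2)cc1>>CC(=O)c1ccc([C:4]([C:1](Cl)=[CH2:8])=[CH2:6])cc1.O=[C:2]=[O:5]`.

B: Which bonds have to change?

A: C6-C2 and C8-O5 break. C6-C4 and C1-C8 each rise to a double bond, and C4-C1 drops to a single bond. O5-C2 gains double-bond character, and C2 leaves with both its oxygens as carbon dioxide. The chain C6, C4, C1, C8 remains as the diene, still carrying the chlorine and the aryl group.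

A: The step drawn here, read from left to right, is a retro-hetero-Diels-Alder loss of carbon dioxide from a 3,6-dihydro-2-pyranone to a diene.

B: What would one expect for the climb from the structures alone?

A: The forecaster reasoned that thermal cycloreversions of this kind need strong heating. It expected the chlorine and the aryl group to ease the climb against the bare parent lactone.

B: And for the energy balance?

A: The forecaster judged the lactone to be a stable ring. It reasoned that two sigma bonds are traded for two pi bonds plus the very stable bonds of carbon dioxide. The forecaster concluded that the loss would be mildly uphill in electronic energy.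

B: Then how high is the saddle point?

A: Energies are given in electronic energy at ωB97M-V/def2-TZVP//B3LYP-D3(BJ)/def2-SVP in the gas phase, unless something else is named, and a barrier is counted from the reactant at its lowest located minimum. The calculation gives a barrier of 48.3 kcal/mol in electronic energy above the reactant at its lowest located minimum at ωB97M-V/def2-TZVP//B3LYP-D3(BJ)/def2-SVP in the gas phase. The blind forecast of 41.0 kcal/mol for the barrier in electronic energy above the reactant at its lowest located minimum at ωB97M-V/def2-TZVP//B3LYP-D3(BJ)/def2-SVP in the gas phase was 7.3 kcal/mol too low.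

B: What do other levels give on the same geometries?

A: The barrier in electronic energy above the reactant at its lowest located minimum in the gas phase, always with the saddle point and the minima on both sides as optimised at B3LYP-D3(BJ)/def2-SVP, comes to 43.0 kcal/mol at B3LYP-D3(BJ)/def2-SVP, 41.7 kcal/mol at B3LYP-D3(BJ)/6-31G(d), 52.1 kcal/mol at M06-2X/6-31G(d), 45.8 kcal/mol at PBE0-D3(BJ)/def2-TZVP and 48.3 kcal/mol at ωB97M-V/def2-TZVP.

B: Take the shifts one at a time.

A: Set against B3LYP-D3(BJ)/def2-SVP, B3LYP-D3(BJ)/6-31G(d)//B3LYP-D3(BJ)/def2-SVP lowers the barrier, counted from the reactant at its lowest located minimum, by 1.3 kcal/mol, both in electronic energy in the gas phase.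

B: The next one?

A: Set against B3LYP-D3(BJ)/def2-SVP, M06-2X/6-31G(d)//B3LYP-D3(BJ)/def2-SVP raises the barrier, counted from the reactant at its lowest located minimum, by 9.1 kcal/mol, both in electronic energy in the gas phase.

B: And the last?

A: Set against B3LYP-D3(BJ)/def2-SVP, PBE0-D3(BJ)/def2-TZVP//B3LYP-D3(BJ)/def2-SVP raises the barrier, counted from the reactant at its lowest located minimum, by 2.8 kcal/mol, both in electronic energy in the gas phase.

B: Where does the step lead?

A: The path ends at a reaction energy of -2.2 kcal/mol in electronic energy between the minima at the two ends of the path at ωB97M-V/def2-TZVP//B3LYP-D3(BJ)/def2-SVP in the gas phase. The geometry search itself shows a reaction energy of -1.8 kcal/mol in electronic energy between the minima at the two ends of the path at B3LYP-D3(BJ)/def2-SVP in the gas phase. Separation of the products brings a reaction energy of 1.3 kcal/mol in electronic energy between the separate, relaxed molecules of the two sides at ωB97M-V/def2-TZVP//B3LYP-D3(BJ)/def2-SVP in the gas phase. The blind forecast of 7.0 kcal/mol for the reaction energy in electronic energy between the separate, relaxed molecules of the two sides at ωB97M-V/def2-TZVP//B3LYP-D3(BJ)/def2-SVP in the gas phase was 5.7 kcal/mol too high.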